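The reactant end of the path is the left side of the reaction `C[C:8](O)([C:5]#[N:7])[NH2:9]>>C[C:8]1(O)[N:7]=[C:5]1[NH2:9]`, with every bond still as drawn there. On that side C8 carries four groups: a methyl group, a hydroxyl group, the amino group with N9, and the cyano group, whose carbon C5 is triple-bonded to N7. On the right side the methyl and hydroxyl groups are still on C8, but the amino nitrogen N9 is bonded to C5, and N7 is bonded to C8. C8, C5 and N7 make up a three-membered ring there, and the amino group stands on the ring carbon C5.

Reading the two sides against each other gives the list of changes. Two bonds form, N9-C5 and C8-N7. One bond breaks, C8-N9. C5-N7 is drawn triple on the left and double on the right. The amino group passes from C8 to its neighbour C5, and N7 closes a ring onto C8, the atom two bonds away from it on the left side. The neighbours can be counted as a check: C8 has four on both sides, with N7 in the place of N9; C5 has two on the left and three on the right; N7 has one on the left and two on the right. N9 is an amino nitrogen on both sides, with its two hydrogens.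

The drawing leaves several things open. Where on the path does the transition state lie? How high is it? What does the path show at C8-N7, the bond that closes the ring? How many stages does the path have, and do the bonds change together or one after the other?

Two conventions apply from here on. By bond order is meant the Wiberg bond order in the IAO basis, by charge the IAO charge. Barriers are counted from the minimum at the reactant end of the path; unless something else is named they are given in electronic energy, in the gas phase, at B3LYP-D3(BJ)/def2-SVP.

The search starts at the top of the path. The transition state lies at 32% of the stretch of the path in which the bonds change, and judged by how far the bond changes have come, the transition state is central. The atoms to look at there are the pairs N9 and C5, C8 and N9, C8 and N7, one pair for each of the bonds that form or break. At 32% of the stretch of the path in which the bonds change the electronic energy at B3LYP-D3(BJ)/def2-SVP in the gas phase is 71.6 kcal/mol above the minimum at the reactant end of the path, with N9-C5 at 1.58 Å (bond order 0.69), C8-N7 at 2.51 Å (0.09), C8-N9 at 2.03 Å (0.40). The top of the path thereby stands for a barrier of 71.6 kcal/mol in electronic energy above the minimum at the reactant end of the path at B3LYP-D3(BJ)/def2-SVP in the gas phase. Next to it comes a barrier of 75.2 kcal/mol in electronic energy above the minimum at the reactant end of the path at ωB97M-V/def2-TZVP//B3LYP-D3(BJ)/def2-SVP in the gas phase.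

The next place to read lies on the product side of the top, with the eye on C8-N7, the bond that closes the three-membered ring, and on the two bonds at the amino group. At 75% of the stretch of the path in which the bonds change the electronic energy at B3LYP-D3(BJ)/def2-SVP in the gas phase is 46.9 kcal/mol above the minimum at the reactant end of the path, with N9-C5 at 1.41 Å (bond order 1.02), C8-N7 at 2.12 Å (0.54), C8-N9 at 2.50 Å (0.06). The point at 75% of that stretch is not the path's end: its energy stands 26.9 kcal/mol above the minimum at the product end of the path. The step has a reaction energy in electronic energy between the minima at the two ends of the path at B3LYP-D3(BJ)/def2-SVP in the gas phase that comes to 20.0 kcal/mol.

How many stages does the path have? The path has a single stage. Do the bonds change together or one after the other? N9-C5 reaches half of its change at 29% of the stretch of the path in which the bonds change; C8-N9 reaches half of its change at 27% of that stretch; C8-N7 reaches half of its change at 67% of that stretch. Along the path N9-C5 changes before C8-N7, and along the path C8-N7 lags behind C8-N9.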